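`C[C:6](=[O:5])/[C:1](c1ncco1)=[C:7](/C)[CH3:9]`

Let us start with what is drawn. C1 carries an oxazole ring and an acetyl group, and C6 is the carbonyl carbon of that acetyl group, with O5 on it. C1 is doubly bonded to C7. C7 carries two methyl groups, and one of them, C9, holds H9.

On the board we write `C[C:6](=[O:5])/[C:1](c1ncco1)=[C:7](/C)[CH3:9]>>C/[C:6]([OH:5])=[C:1](\c1ncco1)[C:7](C)=[CH2:9]`.

As drawn, from left to right, this step is a [1,5] sigmatropic shift of hydrogen from a methyl group, cis to the carbonyl group, to the oxygen of an enone or enal, giving a dienol.

Reading the two sides, the H9-C9 bond breaks and the H9-O5 bond forms. C7-C1 drops to a single bond and C9-C7 rises to a double bond. C6-O5 drops to a single bond and C1-C6 rises to a double bond.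

How high should this climb be? The forecaster pictured bonding redistributed in a single cyclic array with no charges developing. It reasoned that H9 must travel between two atoms held well apart. It expected a strong H9-C9 bond to be partly broken with H9-O5 only partly made. The forecaster concluded that this partial bonding would set the height of the barrier.

And where should the step end? The forecaster reasoned that a ketone turning into an enol should climb because a carbon-oxygen double bond would be traded for a carbon-carbon double bond and the H9-O5 bond. The longer conjugation of the product should offset some of that, but the forecaster judged the dienol to stay above the enone.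

We need a number now, with its convention. Here the level is ωB97M-V/def2-TZVP//B3LYP-D3(BJ)/def2-SVP in the gas phase, energies are told in electronic energy and a barrier is measured from the reactant at its lowest located minimum, save where something else is named. For the climb from the enone, the calculation finds a barrier that comes to 28.5 kcal/mol in electronic energy above the reactant at its lowest located minimum at ωB97M-V/def2-TZVP//B3LYP-D3(BJ)/def2-SVP in the gas phase. As to the height, the blind forecast of 38.0 kcal/mol for the barrier in electronic energy above the reactant at its lowest located minimum at ωB97M-V/def2-TZVP//B3LYP-D3(BJ)/def2-SVP in the gas phase lies 9.5 kcal/mol over the calculated value.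

Now we walk through the kinds of energy. Zero-point energy brings us to a barrier that comes to 26.0 kcal/mol in electronic energy with zero-point energy above the reactant at its lowest located minimum at ωB97M-V/def2-TZVP//B3LYP-D3(BJ)/def2-SVP in the gas phase. Enthalpy comes next, with a barrier that comes to 25.2 kcal/mol in enthalpy above the reactant at its lowest located minimum at ωB97M-V/def2-TZVP//B3LYP-D3(BJ)/def2-SVP in the gas phase. The harmonic treatment of free energy gives a barrier that comes to 27.8 kcal/mol in free energy (harmonic, 1 atm) above the reactant at its lowest located minimum at ωB97M-V/def2-TZVP//B3LYP-D3(BJ)/def2-SVP in the gas phase. Treating the low modes after Grimme, we write a barrier that comes to 27.0 kcal/mol in free energy (low modes after Grimme, 1 atm) above the reactant at its lowest located minimum at ωB97M-V/def2-TZVP//B3LYP-D3(BJ)/def2-SVP in the gas phase.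

A standard state is the reference pressure or concentration at which each species is counted when its free energy is stated. The molar standard state gives a barrier that comes to 27.8 kcal/mol in free energy (harmonic, 1 M) above the reactant at its lowest located minimum at ωB97M-V/def2-TZVP//B3LYP-D3(BJ)/def2-SVP in the gas phase. With the low modes after Grimme, that state gives a barrier that comes to 27.0 kcal/mol in free energy (low modes after Grimme, 1 M) above the reactant at its lowest located minimum at ωB97M-V/def2-TZVP//B3LYP-D3(BJ)/def2-SVP in the gas phase.

Next we keep the structures and change the level. With the saddle point and the minima on both sides kept as optimised at B3LYP-D3(BJ)/def2-SVP, the barrier in electronic energy above the reactant at its lowest located minimum in the gas phase comes to 24.0 kcal/mol at B3LYP-D3(BJ)/def2-SVP, 26.2 kcal/mol at B3LYP-D3(BJ)/def2-TZVP, 30.1 kcal/mol at M06-2X/6-31G(d), 22.3 kcal/mol at PBE0-D3(BJ)/def2-SVP and 28.5 kcal/mol at ωB97M-V/def2-TZVP. We go through the shifts one by one. With B3LYP-D3(BJ)/def2-SVP as the reference, B3LYP-D3(BJ)/def2-TZVP//B3LYP-D3(BJ)/def2-SVP gives a barrier, counted from the reactant at its lowest located minimum, that is 2.2 kcal/mol higher, in electronic energy in the gas phase. Next, with B3LYP-D3(BJ)/def2-SVP as the reference, M06-2X/6-31G(d)//B3LYP-D3(BJ)/def2-SVP gives a barrier, counted from the reactant at its lowest located minimum, that is 6.1 kcal/mol higher, in electronic energy in the gas phase. Finally, with B3LYP-D3(BJ)/def2-SVP as the reference, PBE0-D3(BJ)/def2-SVP//B3LYP-D3(BJ)/def2-SVP gives a barrier, counted from the reactant at its lowest located minimum, that is 1.7 kcal/mol lower, in electronic energy in the gas phase.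

Last on the board are the continuum solvents. We start with acetonitrile: going from the gas phase to a conductor-like polarizable continuum model of acetonitrile at B3LYP-D3(BJ)/def2-SVP, in electronic energy, raises the barrier, counted from the reactant at its lowest located minimum, by 1.8 kcal/mol. Then, going from the gas phase to the SMD (solvation model based on density) continuum model of acetonitrile at B3LYP-D3(BJ)/def2-SVP, in electronic energy, raises the barrier, counted from the reactant at its lowest located minimum, by 1.7 kcal/mol. For toluene, going from the gas phase to a conductor-like polarizable continuum model of toluene at B3LYP-D3(BJ)/def2-SVP, in electronic energy, moves the barrier, counted from the reactant at its lowest located minimum, by 1.0 kcal/mol: the two values count as about the same. Then, going from the gas phase to the SMD (solvation model based on density) continuum model of toluene at B3LYP-D3(BJ)/def2-SVP, in electronic energy, moves the barrier, counted from the reactant at its lowest located minimum, by 0.8 kcal/mol: the two values count as about the same.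

The step ends with a 7.5 kcal/mol reaction energy in electronic energy between the minima at the two ends of the path at ωB97M-V/def2-TZVP//B3LYP-D3(BJ)/def2-SVP in the gas phase. A second count brings a 7.7 kcal/mol reaction energy in electronic energy between the reactant and the product, each at its lowest located minimum at ωB97M-V/def2-TZVP//B3LYP-D3(BJ)/def2-SVP in the gas phase. The geometry's own level gives a 7.0 kcal/mol reaction energy in electronic energy between the minima at the two ends of the path at B3LYP-D3(BJ)/def2-SVP in the gas phase. On this end point, the blind forecast of 10.0 kcal/mol for the reaction energy in electronic energy between the reactant and the product, each at its lowest located minimum at ωB97M-V/def2-TZVP//B3LYP-D3(BJ)/def2-SVP in the gas phase lies 2.3 kcal/mol over the calculated value.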